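`c1coc(/[CH:2]=[CH:7]/[CH:1]=[CH2:3])c1.O=C[C:6](Cl)=[CH2:4]`

Six atoms make up the ring in which the bonds change: C3, C1, C7 and C2 from the diene chain, C4 and C6 from its partner, which bears chlorine and the formyl group on C6. The 2-furyl member runs as `c1coc(/[CH:2]=[CH:7]/[CH:1]=[CH2:3])c1.O=C[C:6](Cl)=[CH2:4]>>O=C[C@@:6]1(Cl)[C@@H:2](c2ccco2)[CH:7]=[CH:1][CH2:3][CH2:4]1`, the acetoxy member as `CC(=O)O/[CH:2]=[CH:7]/[CH:1]=[CH2:3].O=C[C:6](Cl)=[CH2:4]>>CC(=O)O[C@H:2]1[CH:7]=[CH:1][CH2:3][CH2:4][C@@:6]1(Cl)C=O`. In both, C3-C4 and C2-C6 are the new bonds. C1-C7 rises to a double bond, while C3-C1, C7-C2 and C4-C6 each drop to a single bond.

What differs between the two? One group, the one on C2: a 2-furyl ring in one member, an acetoxy group in the other. C2 itself gains a bond, C2-C6, and the change sits directly on this reacting atom. C3 is a methylene end in both. What does this one group do to the barrier? And how does the transition state look around C2?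

Now the barrier. Unless something else is named, an energy here is an electronic energy at ωB97M-V/def2-TZVP on geometries from B3LYP-D3(BJ)/def2-SVP in the gas phase and a barrier is counted from the separated molecules. In the calculation, going from the acetoxy member to the 2-furyl member lowers the barrier in electronic energy above the separated molecules at ωB97M-V/def2-TZVP//B3LYP-D3(BJ)/def2-SVP in the gas phase by 1.5 kcal/mol, from 14.1 kcal/mol to 12.6 kcal/mol.

How does each transition state look at the atom that carries the group? The group stands on C2. The bond to ask about next is C2-C6. C2-C6 at the transition state of the 2-furyl member, 2.81 Å, is longer than that bond at the transition state of the acetoxy member, 2.72 Å.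

What of C3-C4, at the other end of the chain? The optimised structures place each new bond beside the other: C3-C4 at the transition state of the 2-furyl member, 2.02 Å, is shorter than C2-C6, 2.81 Å, and C3-C4 at the transition state of the acetoxy member, 2.02 Å, is shorter than C2-C6, 2.72 Å.

Which of the two new bonds has come further? Bond orders are Wiberg bond orders in the IAO basis, at B3LYP-D3(BJ)/def2-SVP. At the transition state of the 2-furyl member, C3-C4 is further along than C2-C6, and at the transition state of the acetoxy member, C3-C4 is further along than C2-C6. Set side by side, the two members are about the same in the C3-C4 distance, the share of its change in bond order that C3-C4 has made and the share of its change in bond order that C2-C6 has made, all at the transition state. The transition state is early in both members.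

Where does the step end? Each product holds the new ring of six carbon atoms, with chlorine and the formyl group still on C6. As computed, the reaction energy in electronic energy between the separate, relaxed molecules of the two sides at ωB97M-V/def2-TZVP//B3LYP-D3(BJ)/def2-SVP in the gas phase for the acetoxy member, -46.6 kcal/mol, is lower than that for the 2-furyl member, -43.1 kcal/mol.

The calculation also has a second pair of barriers: the barrier in electronic energy above the separated molecules at B3LYP-D3(BJ)/def2-SVP in the gas phase for the 2-furyl member, 3.7 kcal/mol, is lower than that for the acetoxy member, 5.9 kcal/mol.

Does the C2-C6 distance at the transition state go along with the barrier here?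

In this pair the lower barrier in electronic energy above the separated molecules at ωB97M-V/def2-TZVP//B3LYP-D3(BJ)/def2-SVP in the gas phase goes with the longer C2-C6 distance at the transition state.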